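The bonds to be made and broken are read from the drawn reaction, `C=C/[CH:8]=[N+:4](/C)[O-:2].CCOC[C:1]#[CH:3]>>C=C[C@H:8]1[N:4](C)[O:2][CH:3]=[C:1]1COCC`. C8-C1 and O2-C3 are the two new bonds. C8-N4, a double bond in the reactant, drops to a single bond. C1-C3, a triple bond in the reactant, ends as a double bond in the product. No link between two atoms is lost altogether. In the reactants, C8 carries a vinyl group, N4 carries a methyl group and a formal positive charge, and O2 bears a formal negative charge; C1 carries an ethoxymethyl group and C3 a hydrogen. In the product the formal charges are gone, and C8, N4, O2, C3 and C1 stand in a five-membered ring, with the vinyl group on C8 and the ethoxymethyl group on C1. The step drawn here, read from left to right, is a 1,3-dipolar cycloaddition of a nitrone to an alkyne.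

The saddle point of this step, where the reacting atoms form a ring of five atoms, was located at B3LYP-D3(BJ)/def2-SVP in the gas phase, and the minima on both sides were optimised at that level too. M06-2X/6-31G(d) and ωB97M-V/def2-TZVP enter as single points on those structures. How high is the barrier at the level of the geometry? What does each of the two single-point levels give for it, and for the energy of the whole step? How far does each of them stand from the level of the geometry?

For the energies that answer these questions, unless something else is named, an energy here is an electronic energy at B3LYP-D3(BJ)/def2-SVP in the gas phase and a barrier is counted from the separated molecules. The step has a barrier of 9.0 kcal/mol at B3LYP-D3(BJ)/def2-SVP in the gas phase, in electronic energy, above the separated molecules. On those structures, the calculation yields a barrier of 9.4 kcal/mol at M06-2X/6-31G(d)//B3LYP-D3(BJ)/def2-SVP in the gas phase, in electronic energy, above the separated molecules. The remaining level brings a barrier of 13.4 kcal/mol at ωB97M-V/def2-TZVP//B3LYP-D3(BJ)/def2-SVP in the gas phase, in electronic energy, above the separated molecules.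

Now the whole step, from the two reactants to the product. The drawn change carries a -44.9 kcal/mol reaction energy at B3LYP-D3(BJ)/def2-SVP in the gas phase, in electronic energy, between the separate, relaxed molecules of the two sides. The first single-point level gives a -51.0 kcal/mol reaction energy at M06-2X/6-31G(d)//B3LYP-D3(BJ)/def2-SVP in the gas phase, in electronic energy, between the separate, relaxed molecules of the two sides. The second gives a -46.4 kcal/mol reaction energy at ωB97M-V/def2-TZVP//B3LYP-D3(BJ)/def2-SVP in the gas phase, in electronic energy, between the separate, relaxed molecules of the two sides.

What remains is the distance of each single-point barrier from the level of the geometry. Going from B3LYP-D3(BJ)/def2-SVP to M06-2X/6-31G(d)//B3LYP-D3(BJ)/def2-SVP, in electronic energy in the gas phase, moves the barrier, counted from the separated molecules, by 0.4 kcal/mol: the two values count as about the same. Going from B3LYP-D3(BJ)/def2-SVP to ωB97M-V/def2-TZVP//B3LYP-D3(BJ)/def2-SVP, in electronic energy in the gas phase, raises the barrier, counted from the separated molecules, by 4.4 kcal/mol.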